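The forecaster could see two drawn reactants and one drawn product, the list of bonds that change, and nothing that a calculation gives. The reactants are methane, `[CH4:9]`, and the cumulated partner `[H]/N=C\[N:1]=[C:8]=C`. The product is `[H]/N=C\[NH:1][C:8](=C)[CH3:9]`. Reading the drawings side by side, C9-C8 forms, N1-H9 forms and C9-H9 breaks. The double bond N1-C8 drops to a single bond. The four reacting atoms C9, H9, N1 and C8 make up a ring of four atoms at the transition state.

From the structures alone, the forecaster reasoned that C8 would take up the methyl carbon and that N1 would take up H9 as something like a proton. The forecaster mistakenly thought that the group on N1, which in fact withdraws electrons and lowers N1's basicity, should make this nitrogen a readier taker of hydrogen, and so expected it to help the barrier somewhat. Against this the forecaster argued that the methane bond to hydrogen would be strong and unpolar, and that a four-membered arrangement should give poor angles at the moving hydrogen. The barrier was therefore expected to be a high one. The forecaster judged that the bonds gained in the product should outweigh those given up, so that energy would be released. A high barrier combined with a release of energy should, the forecaster concluded, put the transition state in a central position. There the forecaster pictured C9-H9 as stretched and expected C9-C8 to be a long contact, not much of a bond.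

The RGD1 data set gives the saddle point and the energies: electronic energies at B3LYP-D3/TZVP in the gas phase, each side as the set optimised it, each molecule on its own. Ours, on the set's geometries, are the bond orders (Wiberg, IAO basis) and the IAO charges, at B3LYP-D3(BJ)/def2-SVP. The set assigned the saddle point to this reaction with a trained classifier, and it reports no path followed from it at a DFT level.

Now the geometry of the four-membered ring. The carbon-carbon contact comes out with C9-C8 measuring 1.82 Å at the transition state. On that distance, the forecast of 2.15 Å for C9-C8 came out 0.33 Å too long. The bond from the methyl carbon to hydrogen is found with C9-H9 measuring 1.26 Å. The forecast of 1.40 Å for C9-H9 came out 0.14 Å too long, which counts as a hit. The remaining side of the ring that changes as drawn has N1-H9 measuring 1.48 Å.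

The bond orders describe the same picture in another currency. The computed structure carries a C9-C8 bond order of 0.58 and a C9-H9 bond order of 0.39. Beside them stand an N1-H9 bond order of 0.23 and an N1-C8 bond order of 1.33. Counted as shares of each bond's change, C9-C8 has made 57% of its change in bond order, and C9-H9 has made 60% of its change in bond order. For the bond from nitrogen to hydrogen, N1-H9 has made 25% of its change in bond order. Setting the two new bonds side by side, at the transition state, C9-C8 is further along than N1-H9. Over the whole ring, on average the three forming and breaking bonds stand at 48% of their change in bond order at the transition state. As to where the saddle point lies between the two sides: the blind forecast that the transition state would be central holds: the saddle point is central.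

That leaves the energies. For the step as a whole the calculation finds a -28.6 kcal/mol reaction energy. The way back has a reverse barrier above the product that comes to 104.4 kcal/mol. In the forward direction the data set has a 75.9 kcal/mol barrier above the separate reactants. Against that figure, the blind forecast of 72.0 kcal/mol for the barrier came out 3.9 kcal/mol too low.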